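The bonds to be made in `O=[C:7]=[CH2:9].FC=[C:6]=[O:8]>>O=[C:7]1[CH2:9]/[C:6](=C/F)[O:8]1` are C9-C6 and C7-O8. The step drawn here, read from left to right, is a [2+2] cycloaddition of two ketenes to a 4-alkylidene beta-lactone (the diketene type). One partner is the parent ketene: its central carbon C7 is doubly bonded to an unlabelled oxygen on one side and to the methylene carbon C9 on the other, and C9 carries two hydrogens. The other partner is fluoroketene: its central carbon C6 is doubly bonded to O8 and to an unlabelled carbon, and that unlabelled carbon bears one fluorine and one hydrogen. The fluorine is the sole substituent other than hydrogen in the system, and it stands on a carbon that is in neither of the new bonds. Neither partner carries a formal charge, and the product carries none. The two new bonds link the ketenes crosswise. C9-C6 joins the methylene end of the parent ketene to the central carbon of fluoroketene, and C7-O8 joins the central carbon of the parent ketene to the oxygen of fluoroketene. C9-C7 drops to a single bond, and C6-O8 drops to a single bond. No atom leaves, and the double bonds from C7 to its unlabelled oxygen and from C6 to its unlabelled carbon remain as drawn. What is new in the product is a four-membered ring of C7, C9, C6 and O8, in which C7 bears the carbonyl oxygen and C6 bears the exocyclic fluorinated alkylidene carbon. On geometries from B3LYP-D3(BJ)/def2-SVP throughout: electronic energies in the gas phase, with barriers from the separated molecules. Between M06-2X/def2-TZVP and ωB97M-V/def2-TZVP this step's barrier moves by -0.5 kcal/mol: from 12.6 kcal/mol to 12.1 kcal/mol. Its class, 266 steps computed alike, has a median of -0.9 kcal/mol for that change, with eight of ten from -1.8 kcal/mol to -0.3 kcal/mol: this step lies inside that span. In eight of ten or more of these steps the class's median, added to the barrier at M06-2X/def2-TZVP, gave the barrier at ωB97M-V/def2-TZVP to within 0.9 kcal/mol: on a next step of the class computed alike allow for that much. This step's own sum, 11.7 kcal/mol, misses its barrier at ωB97M-V/def2-TZVP by 0.4 kcal/mol: within the allowance.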